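Start at the reactant end of the path, with the two partners as they are drawn, and keep your eye on the labelled atoms: `Clc1ccc([CH:1]=[N+:4]=[N-:7])cc1.C[C:9]#[C:6]c1ccco1>>C[C:9]1=[C:6](c2ccco2)[C@@H:1](c2ccc(Cl)cc2)[N:4]=[N:7]1`.

On the left of the arrow you have the diazo compound. Its carbon, C1, carries one hydrogen and a benzene ring with a chlorine atom opposite the point of attachment. C1 is doubly bonded to N4, which bears the formal positive charge, and N4 is doubly bonded to the end nitrogen N7, which bears the formal negative charge. Beside it you have the alkyne. Its triple bond joins C6 and C9; C6 carries a furan ring, and C9 carries a methyl group.

Now go to the right of the arrow and trace the ring of the drawn product: C1, N4, N7, C9, C6, and back to C1. That ring has five atoms. Two bonds form to close it, C1-C6 and N7-C9. Notice how the labels pair up: C1 meets C6, and N7 meets C9. Compare the two sides of the drawing and you see that C1-N4 drops to a single bond, while C6-C9 is a double bond on the product side. N7-N4 is drawn double on both sides of the arrow. In the drawn product, C1 has four neighbours: its hydrogen, its chlorinated ring, N4 and C6. C9 has three: its methyl group, C6 and N7. The furan ring, the chlorinated ring and the methyl group appear on the right of the arrow just as they do on the left.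

The step drawn here, read from left to right, is a 1,3-dipolar cycloaddition of a diazo compound to an alkyne.

The path runs in one stage.

You need two conventions now. Unless something else is named, barriers are counted from the complex of the two partners and given in electronic energy, in the gas phase, at B3LYP-D3(BJ)/def2-SVP. Charges are IAO charges and bond orders are Wiberg bond orders in the IAO basis.

Look at C1-C6 and N7-C9: how long are they, and what bond order do they carry, on the way to the top? At 27% of the stretch of the path in which the bonds change, the electronic energy at B3LYP-D3(BJ)/def2-SVP in the gas phase is 20.5 kcal/mol above the complex of the two partners, with C1-C6 at 2.35 Å (bond order 0.20), N7-C9 at 2.31 Å (0.21).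

Where does the transition state lie? 33% of the stretch of the path in which the bonds change lies before the transition state.

How far have the bond changes come there? Judged by how far the bond changes have come at the transition state, 26% on average (under 40% early, over 60% late), the transition state is early; the per cent of the stretch says where it lies on the way, which is another measure.

And how high does it stand? The computed climb comes out as a 21.0 kcal/mol barrier above the complex of the two partners, in electronic energy at B3LYP-D3(BJ)/def2-SVP in the gas phase. Beside it stands a 22.3 kcal/mol barrier above the complex of the two partners, in electronic energy at ωB97M-V/def2-TZVP//B3LYP-D3(BJ)/def2-SVP in the gas phase.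

Now return to C1-C6 and N7-C9. At 100% of the stretch of the path in which the bonds change, the electronic energy at B3LYP-D3(BJ)/def2-SVP in the gas phase is 29.5 kcal/mol below the complex of the two partners, with C1-C6 at 1.57 Å (bond order 0.95), N7-C9 at 1.49 Å (1.04). From the point at 100% of that stretch the energy has 12.7 kcal/mol yet to fall to the minimum at the product end of the path. For the whole path the calculation gives a reaction energy of -42.2 kcal/mol between the minima at the two ends of the path, in electronic energy at B3LYP-D3(BJ)/def2-SVP in the gas phase.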